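`COc1ccc([C:9]2=[C:2](C)[CH2:5][S:7](=O)(=O)[CH2:3]2)cc1`

A para-methoxyphenyl group sits on C9 and a methyl group on C2, and these two carbons share the ring double bond of `COc1ccc([C:9]2=[C:2](C)[CH2:5][S:7](=O)(=O)[CH2:3]2)cc1`. Next to them lie two methylene carbons, C3 bonded to C9 and C5 bonded to C2. Both methylene carbons are bonded to S7, which carries two oxygens. The drawn ring has five atoms. The aryl ring and its methoxy group stand outside that ring, and none of their bonds changes in the drawn reaction.

The step drawn here, read from left to right, is a cheletropic loss of sulfur dioxide from a 3-sulfolene to a diene.

What has to change? C5-S7 and C3-S7 break. C5-C2 rises to a double bond, C9-C3 rises to a double bond, and C2-C9 drops to a single bond. The sulfur keeps both of its oxygens and leaves as `O=S=O`, and the four carbons of the old ring framework that remain, with their substituents, make up the diene `C=C(C)C(=C)c1ccc(OC)cc1`.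

How would the two carbon-sulfur bonds part? The forecaster reasoned that both would break in one motion through a single transition state, with no intermediate. It argued that the electrons of the breaking bonds should flow directly into the forming pi bonds.

Would the two ends of the ring behave alike? The forecaster expected a slight difference between them. It reasoned that stretching C3-S7 would develop partial radical or allylic character at C3. The forecaster mistakenly took that character to be relayed through C9 into the aryl ring (it would spread to C2 instead, since C9 is the middle carbon of the allyl unit), and judged this supposed relay better stabilization than the methyl group would give at C5. It concluded that C3-S7 would change before C5-S7.

Where should the transition state lie, and how high? The forecaster assumed that the step would cost electronic energy. It concluded that the transition state should be neither very early nor product-like, and so it expected a central one. For the height it reasoned from unsubstituted rings of this type. The forecaster expected the aryl group to lower the barrier a little by conjugation, and it thought the methyl group would add a small further help.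

Now to the calculation. Unless something else is named, an energy here is an electronic energy at B3LYP-D3(BJ)/def2-SVP in the gas phase, and a barrier is counted from the minimum at the reactant end of the path. Bond orders are Wiberg bond orders in the IAO basis.

The place to look is the pair of contacts from S7 to C5 and C3. In the calculation, at 50% of the stretch of the path in which the bonds change the electronic energy at B3LYP-D3(BJ)/def2-SVP in the gas phase is 20.5 kcal/mol above the minimum at the reactant end of the path, with C5-S7 at 2.41 Å (bond order 0.32), C3-S7 at 2.08 Å (0.51).

Where does the transition state lie? The transition state comes at 54% of the stretch of the path in which the bonds change. The blind forecast that the transition state would be central holds: judged by how far the bond changes have come, the transition state is central.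

How high is it? The calculation gives a 20.7 kcal/mol barrier in electronic energy above the minimum at the reactant end of the path at B3LYP-D3(BJ)/def2-SVP in the gas phase. Beside that figure stands a 35.4 kcal/mol barrier in electronic energy above the minimum at the reactant end of the path at ωB97M-V/def2-TZVP//B3LYP-D3(BJ)/def2-SVP in the gas phase. The blind forecast of 32.0 kcal/mol for the barrier in electronic energy above the minimum at the reactant end of the path at B3LYP-D3(BJ)/def2-SVP in the gas phase was 11.3 kcal/mol too high.

How many stages does the path run in? The blind forecast that the path would run in one stage holds: the path runs in one stage.

Do the two carbon-sulfur bonds change together or one after the other? At the transition state, C5-S7 is further along than C3-S7. C5-S7 reaches half of its change at 44% of the stretch of the path in which the bonds change. C3-S7 reaches half of its change at 58% of that stretch. On the sequence of the two bonds, the blind forecast that C3-S7 would change before C5-S7 along the path has the numbers leaning against it: they put C5-S7 ahead, though not by enough on every measure for a firm call.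

What is left of the two contacts further along the path? The calculation has it that at 76% of the stretch of the path in which the bonds change the electronic energy at B3LYP-D3(BJ)/def2-SVP in the gas phase is 16.6 kcal/mol above the minimum at the reactant end of the path, with C5-S7 at 2.69 Å (bond order 0.11), C3-S7 at 2.40 Å (0.22). At 76% of that stretch the path is not yet at its end: the energy there lies 15.9 kcal/mol above the minimum at the product end of the path. For the whole step the calculation has a reaction energy in electronic energy between the minima at the two ends of the path at B3LYP-D3(BJ)/def2-SVP in the gas phase that comes to 0.7 kcal/mol. A basis as small as def2-SVP describes oxidised sulfur poorly. For steps of this kind the more reliable ωB97M-V/def2-TZVP puts the reaction energy about 13 kcal/mol higher than B3LYP-D3(BJ)/def2-SVP does, which would make it about +14 kcal/mol for this step.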